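How high is the barrier for `COC[N+:5](=[CH2:1])[CH-:8]/[CH:6]=[C:9](/C)[CH3:7]>>COC[N:5]([CH3:1])/[CH:8]=[CH:6]\[C:9](C)=[CH2:7]`, and how much does that number depend on the level of theory?

Start with the bonds that have to be made and broken. H7-C7 breaks and H7-C1 forms, so the hydrogen H7 passes from the methyl carbon C7 to the methylene carbon C1 on the nitrogen. As drawn, from left to right, this step is a [1,6] shift of hydrogen from a methyl group, cis to the dipole on the far carbon of the vinyl group, to the methylene end of a vinyl azomethine ylide, giving an N-methyl-1-aminodiene. The rest of the chain rearranges as drawn. N5-C1 drops to a single bond, and C9-C6 drops to a single bond as well. C6-C8 rises to a double bond, and so does C7-C9. In the reactant, N5 carries a formal positive charge and C8 a formal negative one; the product carries neither, and N5 ends up bearing a methyl group, the methoxymethyl group and the diene chain.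

The saddle point and the minima on both sides were optimised at B3LYP-D3(BJ)/def2-SVP in the gas phase. Every other level below is a single point on those structures. That leaves three questions. How high is the barrier at the level of the optimisation? How far does the barrier differ from one level to the next? And what does each level give for the reaction energy?

The level is B3LYP-D3(BJ)/def2-SVP in the gas phase, the energies are given in electronic energy and a barrier is counted from the reactant at its lowest located minimum, unless something else is named. Starting there, the calculation gives a 6.3 kcal/mol barrier at B3LYP-D3(BJ)/def2-SVP in the gas phase, in electronic energy, above the reactant at its lowest located minimum. The whole step carries a reaction energy of -21.4 kcal/mol at B3LYP-D3(BJ)/def2-SVP in the gas phase, in electronic energy, between the reactant and the product, each at its lowest located minimum.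

Now stay with this functional and change the basis set alone. That brings an 8.7 kcal/mol barrier at B3LYP-D3(BJ)/def2-TZVP//B3LYP-D3(BJ)/def2-SVP in the gas phase, in electronic energy, above the reactant at its lowest located minimum. For the whole step there is a reaction energy of -20.8 kcal/mol at B3LYP-D3(BJ)/def2-TZVP//B3LYP-D3(BJ)/def2-SVP in the gas phase, in electronic energy, between the reactant and the product, each at its lowest located minimum. From B3LYP-D3(BJ)/def2-SVP to B3LYP-D3(BJ)/def2-TZVP//B3LYP-D3(BJ)/def2-SVP the barrier, counted from the reactant at its lowest located minimum, rises by 2.4 kcal/mol; both barriers are in electronic energy in the gas phase.

Next, keep this new basis set and change the functional. The saddle point now lies at a 9.4 kcal/mol barrier at M06-2X/def2-TZVP//B3LYP-D3(BJ)/def2-SVP in the gas phase, in electronic energy, above the reactant at its lowest located minimum. The step as a whole comes out with a reaction energy of -24.2 kcal/mol at M06-2X/def2-TZVP//B3LYP-D3(BJ)/def2-SVP in the gas phase, in electronic energy, between the reactant and the product, each at its lowest located minimum. From B3LYP-D3(BJ)/def2-SVP to M06-2X/def2-TZVP//B3LYP-D3(BJ)/def2-SVP the barrier, counted from the reactant at its lowest located minimum, rises by 3.1 kcal/mol; both barriers are in electronic energy in the gas phase.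

One further functional remains, on this basis set again. It yields an 8.5 kcal/mol barrier at ωB97M-V/def2-TZVP//B3LYP-D3(BJ)/def2-SVP in the gas phase, in electronic energy, above the reactant at its lowest located minimum. Its figure for the whole step is a reaction energy of -26.4 kcal/mol at ωB97M-V/def2-TZVP//B3LYP-D3(BJ)/def2-SVP in the gas phase, in electronic energy, between the reactant and the product, each at its lowest located minimum. From B3LYP-D3(BJ)/def2-SVP to ωB97M-V/def2-TZVP//B3LYP-D3(BJ)/def2-SVP the barrier, counted from the reactant at its lowest located minimum, rises by 2.2 kcal/mol; both barriers are in electronic energy in the gas phase.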